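`FC(F)(F)c1cccc([C:4](=[O:8])[N-:2][N+:1]#[C:7]c2ccccc2)c1`

Study notes, starting at the reactant end of the path, where the chain is still open and C7 and O8 are its two separate ends. The reaction as drawn: `FC(F)(F)c1cccc([C:4](=[O:8])[N-:2][N+:1]#[C:7]c2ccccc2)c1>>FC(F)(F)c1cccc(-[c:4]2[o:8][c:7](-c3ccccc3)[n:1][n:2]2)c1`.

The step drawn here, read from left to right, is a ring closure of an N-acyl nitrile imine to a 1,3,4-oxadiazole.

Reading the left side atom by atom. C4 carries a benzene ring with a trifluoromethyl group on it, a double bond to O8 and a single bond to N2. N2 has the formal minus charge and is bonded to N1. N1 has the formal plus charge and a triple bond to C7, and C7 carries a plain phenyl ring. So the chain runs O8, C4, N2, N1, C7, with O8 and C7 at its ends.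

The drawn product has a five-membered ring with one oxygen, two nitrogens and two carbons, and each of the two benzene rings stays attached to one of those carbons. Neither formal charge remains on the right. One bond forms in the drawing, C7-O8, and none breaks. On the left C4-O8 is drawn double, N2-C4 single and C7-N1 triple; on the right these atoms stand in the ring.

The drawing gives no heights, and for those the calculation comes in. Two conventions hold from here on. Unless something else is named, an energy here is an electronic energy at B3LYP-D3(BJ)/def2-SVP in the gas phase, and a barrier is counted from the minimum at the reactant end of the path. By bond order is meant the Wiberg bond order in the IAO basis, by charge the IAO charge.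

The atoms to watch are C7 and O8, which close the ring. At 1% of the stretch of the path in which the bonds change the electronic energy at B3LYP-D3(BJ)/def2-SVP in the gas phase is 5.3 kcal/mol above the minimum at the reactant end of the path, with C7-O8 at 2.56 Å (bond order 0.10).

Where does the transition state lie? The transition state comes at 30% of the stretch of the path in which the bonds change. Judged by how far the bond changes have come, the transition state is early.

How high is the climb to it? The climb comes out as a barrier in electronic energy above the minimum at the reactant end of the path at B3LYP-D3(BJ)/def2-SVP in the gas phase that comes to 6.6 kcal/mol; right beside it stands a barrier in electronic energy above the minimum at the reactant end of the path at ωB97M-V/def2-TZVP//B3LYP-D3(BJ)/def2-SVP in the gas phase that comes to 5.2 kcal/mol.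

Along the path the bonds change in one stage.

Where along the stretch does C7-O8 reach the midpoint of its change? C7-O8 is half changed at 63% of the stretch of the path in which the bonds change.

Back to C7-O8 once more, the bond that closes the ring. At 76% of the stretch of the path in which the bonds change the electronic energy at B3LYP-D3(BJ)/def2-SVP in the gas phase is 5.5 kcal/mol below the minimum at the reactant end of the path, with C7-O8 at 1.73 Å (bond order 0.74).

The point at 76% of that stretch is not the path's end: its energy stands 25.9 kcal/mol above the minimum at the product end of the path. The calculation gives a reaction energy of -31.4 kcal/mol in electronic energy between the minima at the two ends of the path at B3LYP-D3(BJ)/def2-SVP in the gas phase. With the geometries unchanged, a better level, ωB97M-V/def2-TZVP, gives this step a reaction energy of -39.8 kcal/mol.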